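I start with what sits on the reacting atoms. One molecule is `C1C[C:3](=[CH2:9])[C:1]1=[CH2:4]`. C1 and C3 are neighbours in a four-membered ring. Each carries an exocyclic methylene: C4 on C1, C9 on C3. So C4, C1, C3 and C9 make a diene, and its two ends, C4 and C9, carry only hydrogens. Next comes the partner, `CCOC(=O)C[CH:2]=[O:7]`. C2 is an aldehyde carbon, double-bonded to O7. It carries one hydrogen and a methylene, and that methylene carries the ester group. So the arm on C2 is saturated, and the ester group stands on the next carbon out.

I write the whole reaction down: `C1C[C:3](=[CH2:9])[C:1]1=[CH2:4].CCOC(=O)C[CH:2]=[O:7]>>CCOC(=O)C[C@@H:2]1[CH2:4][C:1]2=[C:3](CC2)[CH2:9][O:7]1`.

Now I count bonds. Two bonds form: C4-C2 and C9-O7. C2-O7 drops to a single bond. C4-C1 and C3-C9 each drop to a single bond. C1-C3 rises to a double bond. So the new ring holds C2, C4, C1, C3, C9 and O7, six atoms, fused to the four-membered ring.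

Where is the fork? The bonds give none: both paths make C4-C2 and C9-O7. The paths go by two names, exo and endo. The exo path ends in `CCOC(=O)C[C@@H:2]1[CH2:4][C:1]2=[C:3](CC2)[CH2:9][O:7]1`. The endo path ends in `CCOC(=O)C[C@H:2]1[CH2:4][C:1]2=[C:3](CC2)[CH2:9][O:7]1`. I set the two drawings side by side. They are mirror images, with C2 as the stereocentre that bears the arm, but the hand drawn is arbitrary: each path gives both enantiomers. So I have one question to settle: how high does each transition state stand above a common zero?

The forecaster reasoned that a saturated methylene on C2 would give only weak orbital overlap with the diene. The forecaster argued that the ester group would reach the diene only by folding. It reasoned that a small cost of placing the arm by the diene would be offset by a small attraction to that arm. The forecaster expected that the two barriers would come out effectively the same.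

Unless something else is named, an energy here is an electronic energy at ωB97M-V/def2-TZVP on geometries from B3LYP-D3(BJ)/def2-SVP in the gas phase and a barrier is counted from the separated molecules. On the size of the gap, the blind forecast of 0.7 kcal/mol for the gap between the two barriers in electronic energy above the separated molecules at ωB97M-V/def2-TZVP//B3LYP-D3(BJ)/def2-SVP in the gas phase came out 2.5 kcal/mol too small. The blind forecast that the two barriers would come out about the same does not hold: the barrier in electronic energy above the separated molecules at ωB97M-V/def2-TZVP//B3LYP-D3(BJ)/def2-SVP in the gas phase on the endo path, 22.7 kcal/mol, is lower than that on the exo path, 25.9 kcal/mol.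

Now the verdict between the paths. The endo path is favoured over the exo path, of the paths computed. In numbers, the barrier in electronic energy above the separated molecules at ωB97M-V/def2-TZVP//B3LYP-D3(BJ)/def2-SVP in the gas phase of the exo path lies 3.2 kcal/mol above that of the endo path.

Next I look inside the transition states. On each path the reacting atoms form a ring of six atoms. I need a yardstick for the bonds. By bond order is meant the Wiberg bond order in the IAO basis, by charge the IAO charge, at B3LYP-D3(BJ)/def2-SVP. Where on the path does each saddle point sit? The transition state is central in both paths. I take the endo path alone for its two forming bonds: at the endo transition state, C9-O7 is less advanced than C4-C2. How do the two paths compare at C4, C9, C2 and O7? The two paths are about the same in the share of its change in bond order that C4-C2 has made, the share of its change in bond order that C9-O7 has made, the charge on C4, the charge on C9, the charge on C2 and the charge on O7, all at the transition state.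

I turn to the products. The reaction energy in electronic energy between the separate, relaxed molecules of the two sides at ωB97M-V/def2-TZVP//B3LYP-D3(BJ)/def2-SVP in the gas phase on the exo path, -26.0 kcal/mol, is lower than that on the endo path, -24.6 kcal/mol. Enantiomers have the same energy, so this gap can only come from the conformers computed.

One step back to the barriers, now at the level of the geometries. The barrier in electronic energy above the separated molecules at B3LYP-D3(BJ)/def2-SVP in the gas phase on the endo path, 16.3 kcal/mol, is lower than that on the exo path, 20.6 kcal/mol.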